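`CC[N+:3](=[CH2:7])[O-:1].CO/[CH:5]=[CH:8]/C`

An ethyl group sits on N3, which stands between the methylene end C7 and the oxygen O1; on the other molecule a methoxy group sits on C5 and a methyl group on C8, the two ends of the carbon-carbon double bond: `CC[N+:3](=[CH2:7])[O-:1].CO/[CH:5]=[CH:8]/C>>CC[N:3]1[CH2:7][C@@H:8](C)[C@H:5](OC)[O:1]1`. N3 carries the positive formal charge and O1 the negative one.

Read across the arrow, the methylene end C7 meets the methyl-bearing C8, and O1 meets the methoxy-bearing C5. C7-C8 forms and O1-C5 forms. C7-N3 drops to a single bond, and C8-C5 drops to a single bond. The five atoms N3, C7, C8, C5 and O1 make up the ring of the drawn product, and both formal charges are gone there. The ethyl, methyl and methoxy groups stay on the atoms that bore them.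

The step drawn here, read from left to right, is a 1,3-dipolar cycloaddition of a nitrone to an alkene.

At which level was the saddle point of this step found? Its geometry, and those of the minima on both sides, come from optimisation at B3LYP-D3(BJ)/def2-SVP. At the saddle point the reacting atoms form a ring of five atoms, and its shape is endo, with the methyl group as the reference group. Every other level named below is a single point on those geometries.

How high is the barrier at the geometry's own level? Unless the sentence names something else, read every energy as electronic energy at B3LYP-D3(BJ)/def2-SVP in the gas phase and every barrier as measured from the separated molecules. The calculation finds a 6.5 kcal/mol barrier in electronic energy above the separated molecules at B3LYP-D3(BJ)/def2-SVP in the gas phase.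

What do the other levels give for this saddle point? Level by level, the first answer is a 13.6 kcal/mol barrier in electronic energy above the separated molecules at B3LYP/def2-SVP//B3LYP-D3(BJ)/def2-SVP in the gas phase. Then comes a 9.7 kcal/mol barrier in electronic energy above the separated molecules at PBE0-D3(BJ)/def2-TZVP//B3LYP-D3(BJ)/def2-SVP in the gas phase. Two further levels share a functional and differ in basis set. With the first of these basis sets the step has a 9.2 kcal/mol barrier in electronic energy above the separated molecules at ωB97X-D/def2-SVP//B3LYP-D3(BJ)/def2-SVP in the gas phase, and with the second it has a 13.6 kcal/mol barrier in electronic energy above the separated molecules at ωB97X-D/def2-TZVP//B3LYP-D3(BJ)/def2-SVP in the gas phase.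

What about the whole step, from the two reactants to the relaxed product? The geometry's own level assigns it a reaction energy of -34.7 kcal/mol in electronic energy between the separate, relaxed molecules of the two sides at B3LYP-D3(BJ)/def2-SVP in the gas phase. The remaining levels come in the same order as before. First stands a reaction energy of -28.3 kcal/mol in electronic energy between the separate, relaxed molecules of the two sides at B3LYP/def2-SVP//B3LYP-D3(BJ)/def2-SVP in the gas phase. Next stands a reaction energy of -36.5 kcal/mol in electronic energy between the separate, relaxed molecules of the two sides at PBE0-D3(BJ)/def2-TZVP//B3LYP-D3(BJ)/def2-SVP in the gas phase. The pair that shares a functional gives a reaction energy of -41.3 kcal/mol in electronic energy between the separate, relaxed molecules of the two sides at ωB97X-D/def2-SVP//B3LYP-D3(BJ)/def2-SVP in the gas phase and a reaction energy of -35.1 kcal/mol in electronic energy between the separate, relaxed molecules of the two sides at ωB97X-D/def2-TZVP//B3LYP-D3(BJ)/def2-SVP in the gas phase.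

One question remains for the barrier: how far does each level stand from the geometry's own? The dispersion term comes up before the other levels do, and at B3LYP-D3(BJ)/def2-SVP, in electronic energy, the D3(BJ) dispersion term lowers the barrier, counted from the separated molecules, by 7.1 kcal/mol. Next in the order, with B3LYP-D3(BJ)/def2-SVP as the reference, PBE0-D3(BJ)/def2-TZVP//B3LYP-D3(BJ)/def2-SVP gives a barrier, counted from the separated molecules, that is 3.2 kcal/mol higher, in electronic energy in the gas phase. The pair that shares a functional comes last. With B3LYP-D3(BJ)/def2-SVP as the reference, ωB97X-D/def2-SVP//B3LYP-D3(BJ)/def2-SVP gives a barrier, counted from the separated molecules, that is 2.7 kcal/mol higher, in electronic energy in the gas phase. With B3LYP-D3(BJ)/def2-SVP as the reference, ωB97X-D/def2-TZVP//B3LYP-D3(BJ)/def2-SVP gives a barrier, counted from the separated molecules, that is 7.1 kcal/mol higher, in electronic energy in the gas phase.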